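`C/[C:6](c1c(F)c(F)c(F)c(F)c1F)=[S+:8]\[O-:4].C[C:7]#[C:2]Br>>C[C@@:6]1(c2c(F)c(F)c(F)c(F)c2F)[S:8][O:4][C:7](C)=[C:2]1Br`

`CC/[C:6](C)=[S+:8]/[O-:4].C[C:7]#[C:2]Br>>CC[C@@:6]1(C)[S:8][O:4][C:7](C)=[C:2]1Br`

One class holds both reactions shown: taken from left to right as drawn, either one is a 1,3-dipolar cycloaddition of a sulfine (a thiocarbonyl oxide) to an alkyne.

Single change: C6 carries a pentafluorophenyl group in the pentafluorophenyl member and an ethyl group in the ethyl member. Left-hand side of each reaction: two molecules. One is the sulfine, with C6 double-bonded to S8, O4 on S8, a formal positive charge on S8 and a formal negative charge on O4; C6 also bears a methyl group. The other is the alkyne, with a triple bond between C2 and C7, bromine on C2 and a methyl group on C7. Right-hand side of each: one neutral molecule holding a ring of five atoms, running C6, S8, O4, C7, C2 and back to C6.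

New bonds, alike in both members: C6-C2 forms and O4-C7 forms. C6-S8 drops to a single bond, and C2-C7 drops to a double bond. No bond is gone outright. On the right, C6 holds four different groups: methyl, the changed group, S8 and C2.

Where the changed group sits: directly on C6 on both sides, so on an atom whose bonds change. In the pentafluorophenyl member, a ring carbon is the atom bound to C6, and the five fluorines stand further off on that ring. In the ethyl member, the methylene end is bound to C6, and the terminal methyl stands one atom further off.

The structures of reactants and products were optimised once, at B3LYP-D3(BJ)/def2-SVP, and their harmonic frequencies come from that level too; a difference of 1.0 kcal/mol or less is too close to call; above that, the lower reaction energy is the more negative or less positive one; only the kind of energy changes; level and medium stay B3LYP-D3(BJ)/def2-SVP and the gas phase; right-hand side less left-hand side, taken between the separate, relaxed molecules of the two sides: that is either member's reaction energy; free energy is meant at 298.15 K, with each molecule as an ideal gas at 1 atm; a product that is one molecule has less free motion than the two reactants had, and only the free energy counts that loss of entropy. In electronic energy, -62.4 kcal/mol is computed as the reaction energy of the pentafluorophenyl member, -66.4 kcal/mol as that of the ethyl member; the two differ by 4.0 kcal/mol, with the ethyl member the lower. In free energy the reaction energy of the pentafluorophenyl member is -45.0 kcal/mol and that of the ethyl member -49.7 kcal/mol; the difference comes to 4.7 kcal/mol, and the lower value belongs to the ethyl member. Subtracting the pentafluorophenyl member's reaction energy from the ethyl member's gives the energy of a formal exchange: the ethyl member's reaction forwards, the pentafluorophenyl member's backwards. As the kind of energy changes, the pentafluorophenyl member's reaction energy shifts by +17.4 kcal/mol, the ethyl member's by +16.7 kcal/mol; with its sign, the difference is -4.0 kcal/mol before and -4.7 kcal/mol after the change, 0.7 kcal/mol apart. For 566 pairs from 461 reactions of the class, the median sizes are 17.2 kcal/mol for the shift of a reaction energy and 0.6 kcal/mol for the change of a difference; in eight pairs out of ten the change stays at 1.0 kcal/mol or less; a lower member is named in electronic energy in 435 pairs; in free energy that member stays lower in 403, gives way in none, and the call is too close in 32; that count includes this pair. Given a further pair from this class, take the difference as it stands in electronic energy and use that value in free energy: eight pairs out of ten stay within 1.0 kcal/mol; in 403 of the 435 ranked pairs the lower member stays the same; for a single reaction energy the median shift is 17.2 kcal/mol, two times the difference's 0.6 kcal/mol or more; the 1.0 kcal/mol reflects how the differences scatter, not how accurate the harmonic treatment is. Held against that rule, this pair's difference changes by 0.7 kcal/mol, within the rule's 1.0 kcal/mol; in electronic energy as in free energy, the lower reaction energy belongs to the ethyl member.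

How often such an estimate holds was counted on some computed cases of the class; for further cases it may hold less often.

Oxidised sulfur needs a larger basis than def2-SVP. B3LYP-D3(BJ)/def2-SVP puts the electronic reaction energies too low: on the same geometries ωB97M-V/def2-TZVP gives -53.6 kcal/mol for the pentafluorophenyl member and -55.9 kcal/mol for the ethyl member.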